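`F[C:2]([CH:6]=[CH2:7])=[CH2:4].C/[CH:1]=[CH:9]/C#N`

How far does the group on C2 of this diene move the barrier of its ring closure, and which other quantity moves along with it?

Template, the fluoro member: `F[C:2]([CH:6]=[CH2:7])=[CH2:4].C/[CH:1]=[CH:9]/C#N>>C[C@H:1]1[CH2:4][C:2](F)=[CH:6][CH2:7][C@@H:9]1C#N`. All five members use the same nitrile, `C/[CH:1]=[CH:9]/C#N`, and the labels stay the same from member to member. Two bonds form, C7-C9 and C4-C1, and nothing breaks outright. C6-C2 rises to a double bond, while C7-C6, C2-C4 and C9-C1 each drops to a single bond. At the transition state of each member the reacting atoms form a ring of six atoms, running C1, C4, C2, C6, C7, C9.

What differs is one group, and it sits on a reacting atom. C2 is bonded directly to C4, the diene end that meets C1, and C6 stands between C2 and C7. On the nitrile side, C1 carries the methyl group and C9 the cyano group. In the drawn product ring C2 and C9 stand opposite each other, and the varied group ends up on the new double bond.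

Sorting by the atom that touches C2 gives two groups. Three members put a non-carbon atom there: the diene `[CH2:7]=[CH:6][C:2](=[CH2:4])F` has fluorine, `[CH2:7]=[CH:6][C:2](=[CH2:4])Cl` has chlorine, and `[CH2:7]=[CH:6][C:2](=[CH2:4])OC` has the oxygen of a methoxy group. Two members put a carbon there: `[CH2:7]=[CH:6][C:2](=[CH2:4])C(F)(F)F` and `[CH2:7]=[CH:6][C:2](=[CH2:4])C#N`. The cyano group brings a carbon-nitrogen triple bond next to C2, and its product carries two cyano groups.

Does that sorting show up in the barriers? Energies need their convention now. What follows is electronic energy at ωB97M-V/def2-TZVP on geometries from B3LYP-D3(BJ)/def2-SVP in the gas phase wherever nothing else is named, with each barrier counted from the separated molecules. Pair the fluoro and trifluoromethyl members: the barrier in electronic energy above the separated molecules at ωB97M-V/def2-TZVP//B3LYP-D3(BJ)/def2-SVP in the gas phase for the fluoro member, 21.0 kcal/mol, is higher than that for the trifluoromethyl member, 19.0 kcal/mol. Next pair, the cyano and chloro members: the barrier in electronic energy above the separated molecules at ωB97M-V/def2-TZVP//B3LYP-D3(BJ)/def2-SVP in the gas phase for the cyano member, 19.9 kcal/mol, and that for the chloro member, 20.2 kcal/mol, are about the same. That leaves the methoxy member, with a 21.4 kcal/mol barrier in electronic energy above the separated molecules at ωB97M-V/def2-TZVP//B3LYP-D3(BJ)/def2-SVP in the gas phase for the methoxy member. All five span a range of 2.4 kcal/mol between the lowest and the highest value of the barrier in electronic energy above the separated molecules at ωB97M-V/def2-TZVP//B3LYP-D3(BJ)/def2-SVP in the gas phase in the series.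

Now the other quantities, one at a time. Does the reaction energy go along with the barrier? In rising order of the reaction energy in electronic energy between the separate, relaxed molecules of the two sides at ωB97M-V/def2-TZVP//B3LYP-D3(BJ)/def2-SVP in the gas phase: the trifluoromethyl member, -48.7 kcal/mol; the chloro member, -46.8 kcal/mol, and the cyano member, -46.8 kcal/mol, and the methoxy member, -46.4 kcal/mol, and the fluoro member, -45.9 kcal/mol, about the same.

Then the geometry at the saddle point, bond by bond. How long is C7-C9 across the five? In rising order of the length of C7-C9 at the transition state: the trifluoromethyl member, 2.40 Å, and the chloro member, 2.42 Å, and the fluoro member, 2.42 Å, and the methoxy member, 2.43 Å, about the same; the cyano member, 2.47 Å. For the other new bond, the optimised structures have C4-C1 measuring 2.07 Å at the transition state of the methoxy member, C4-C1 measuring 2.09 Å at the transition state of the cyano member and C4-C1 measuring 2.11 Å at the transition state of the fluoro member. Then there are C4-C1 measuring 2.12 Å at the transition state of the chloro member and C4-C1 measuring 2.12 Å at the transition state of the trifluoromethyl member.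

Next comes how far the bonds have travelled, and that needs its definition. By bond order is meant the Wiberg bond order in the IAO basis, at B3LYP-D3(BJ)/def2-SVP. Where on the path does the saddle point stand? The transition state is early in all five members. Two members for reference: the two forming bonds have made 38% of their change in bond order on average at the transition state of the methoxy member, and the two forming bonds have made 37% of their change in bond order on average at the transition state of the cyano member.

How evenly do the two new bonds change? The calculation finds a synchronicity of 0.75 at the transition state of the methoxy member, a synchronicity of 0.76 at the transition state of the cyano member and a synchronicity of 0.80 at the transition state of the chloro member. Alongside those come a synchronicity of 0.80 at the transition state of the fluoro member and a synchronicity of 0.83 at the transition state of the trifluoromethyl member.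

Final question for these notes: which of the two new bonds has come further? C4-C1 is further along than C7-C9 at the transition state of the methoxy member, and C4-C1 is further along than C7-C9 at the transition state of the cyano member.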